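The first thought on seeing the structures concerns the labelled atoms of this reaction: `N(c1ccc(C(C)(C)C)cc1)C(=O)[C@H]1[C@H]([C:9]([O-:7])=O)[C@@H]2O[C@H]1CC2.C([CH2:2][Br:8])=C>>c1cc(ccc1C(C)(C)C)NC([C@H]1[C@@H]([C@@H]2O[C@H]1CC2)[C:9]([O:7][CH2:2]C=C)=O)=O.[Br-:8]`. The forecaster reasoned that O7 should attack C2 from the back side and that bromide should leave. The change drawn is a halide displacement at carbon by a carboxylate.

In the drawn substrate, O7 belongs to a carboxylate on a ring carbon, and the adjacent ring carbon bears the amide group. In the allyl bromide, C2 is a methylene carbon between the vinyl group and Br8. The O7-C2 bond forms and the C2-Br8 bond breaks.

For the barrier, the forecaster reasoned that C2 should react readily as a primary carbon. It expected the vinyl group to help lower the barrier through overlap of its pi system with the bonds changing at C2. The forecaster judged the delocalised carboxylate a fairly weak nucleophile, which should count against the step. The forecaster pictured an internal contact from the amide hydrogen to the carboxylate. That contact should steady the reactants and should leave less charge at O7, and it should push the barrier up somewhat. The forecaster concluded with one figure for the barrier from these opposing effects.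

For the geometry, the forecaster expected a clearly exothermic step, and it reasoned that this should make the transition state somewhat early. It also reasoned that the delocalised nucleophile and the good leaving group should keep the transition state fairly central. It expected C2-Br8 to be stretched and O7-C2 to be long compared with a finished ester single bond.

Geometries and energies were obtained with OrbMol v2, a neural network potential. Barriers start from the partners' complex, in gas-phase electronic energy, where nothing else is named.

Now the height of the step: the calculation gives a barrier of 15.3 kcal/mol, and the blind forecast of 15.0 kcal/mol for the barrier was 0.3 kcal/mol too low. The path was traced from one initial conformer.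

The bonds come next. GFN2-xTB supplied both the charges and the Wiberg bond orders. The reactant picture has C2-Br8 at 1.98 Å at the path's reactant end. Beside it stands C2-Br8 measuring 2.49 Å at the saddle, and the guess of 2.35 Å for C2-Br8 proved 0.14 Å too short. The same bond carries a C2-Br8 bond order of 0.48.

On the oxygen side, the new bond carries an O7-C2 bond order of 0.28, and the carboxylate link shows a C9-O7 bond order of 1.45. The finished ester linkage serves as the reference, with O7-C2 measuring 1.45 Å at the product end of the path. The saddle point gives the matching distance, O7-C2 measuring 2.05 Å at the saddle point, and the forecast of 2.03 Å for O7-C2 turned out 0.02 Å too short. The potential mimics ωB97M-V with def2-TZVPD.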